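`C[c:8]1[n:2][n:9](C(F)(F)F)[c:3](=O)[o:6]1`

A methyl group sits on C8, a trifluoromethyl group sits on N9, and a carbonyl oxygen outside the ring sits on C3 in the reaction as drawn: `C[c:8]1[n:2][n:9](C(F)(F)F)[c:3](=O)[o:6]1>>C[C:8]#[N+:2][N-:9]C(F)(F)F.O=[C:3]=[O:6]`. The step drawn here, read from left to right, is a loss of carbon dioxide from a 1,3,4-oxadiazol-2(3H)-one to a nitrile imine. The reactant `C[c:8]1[n:2][n:9](C(F)(F)F)[c:3](=O)[o:6]1` is a five-membered ring of C8, N2, N9, C3 and O6, in that sequence, with two carbon atoms and three heteroatoms among its members. C8 is bonded to its methyl carbon, to N2 and to O6. N2 carries no substituent and links C8 to the second nitrogen. N9 has three neighbours: N2, C3 and the carbon of the trifluoromethyl group. C3 has N9, O6 and the carbonyl oxygen as neighbours, and O6 bridges C3 and C8. All four bonds that change lie in the ring. Two of them break, C8-O6 and N9-C3. These two bonds are the sole links between a two-atom part of the ring, C3 with O6, and a three-atom part, C8 with N2 and N9, and their loss opens the ring and separates the molecule into two products. The bond between the two nitrogen atoms stays in place, and the methyl and trifluoromethyl groups stay on their atoms. C3-O6 rises to a double bond, and C3 now bears two doubly bonded oxygen atoms in `O=C=O`. C8-N2 rises to a triple bond in the open chain `C[C:8]#[N+:2][N-:9]C(F)(F)F`, where N2 bears a formal positive charge and N9 a formal negative charge, and the two charges cancel. Both barriers are electronic energies in the gas phase, counted from the reactant at its lowest located minimum, on geometries from B3LYP-D3(BJ)/def2-SVP. This step's barrier reads 54.6 kcal/mol at M06-2X/def2-TZVP and 54.4 kcal/mol at ωB97M-V/def2-TZVP, a move by -0.2 kcal/mol. Eight of ten of the 54 steps of its class computed alike show a move between +0.5 kcal/mol and +1.4 kcal/mol, with a median of +0.7 kcal/mol: this step lies under the lower end of that span. For a next step of this class computed alike: add the class's median to the barrier at M06-2X/def2-TZVP and allow for 0.7 kcal/mol: in eight of ten or more of these steps the sum lay that near the barrier at ωB97M-V/def2-TZVP. This step's own sum, 55.3 kcal/mol, misses its barrier at ωB97M-V/def2-TZVP by 0.9 kcal/mol: more than the allowance; without the median added the miss is 0.2 kcal/mol; this step is one of the 54 steps counted.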